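Begin with me at the reactant end of the path, before any bond has started to change, and write down the step: `CC(=O)/[CH:4]=[N+:5](/C)[O-:1].CC(=O)[C:8](C)=[CH2:6]>>CC(=O)[C@@H:4]1[N:5](C)[O:1][CH2:6][C@:8]1(C)C(C)=O`. The step drawn here, read from left to right, is a 1,3-dipolar cycloaddition of a nitrone to an alkene.

Take the left-hand molecule, `CC(=O)/[CH:4]=[N+:5](/C)[O-:1]`, atom by atom. C4 carries a hydrogen and an acetyl group, and a double bond joins it to N5. N5 bears the formal positive charge and a methyl group. O1, bonded to N5, bears the formal negative charge. You have a chain of three atoms, C4, N5 and O1, and its two ends are the atoms that react. Now look at the partner, `CC(=O)[C:8](C)=[CH2:6]`. C8 carries a methyl group and an acetyl group, and a double bond joins it to C6, a methylene end.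

Then compare the right-hand side, `CC(=O)[C@@H:4]1[N:5](C)[O:1][CH2:6][C@:8]1(C)C(C)=O`. Two bonds form: C4-C8 and O1-C6. C4-N5 drops to a single bond. C8-C6 drops to a single bond. Read round the ring of the product and you pass C4, N5, O1, C6 and C8, five atoms in all, and you will see that the formal charges have gone. The path you are following is the exo one.

You need two conventions for the numbers. The setting, unless another is named: electronic energy, B3LYP-D3(BJ)/def2-SVP, the gas phase, with a barrier measured from the complex of the two partners. By bond order is meant the Wiberg bond order in the IAO basis, by charge the IAO charge.

Keep your eye on the two pairs of atoms, C4 with C8 and O1 with C6. How far apart are they on the way up? At 23% of the stretch of the path in which the bonds change, the electronic energy at B3LYP-D3(BJ)/def2-SVP in the gas phase is 9.3 kcal/mol above the complex of the two partners, with C4-C8 at 2.66 Å (bond order 0.09), O1-C6 at 2.24 Å (0.16).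

Where does the transition state lie? The transition state is reached at 53% of the stretch of the path in which the bonds change.

How high does it stand? The calculation gives a barrier that comes to 16.0 kcal/mol in electronic energy above the complex of the two partners at B3LYP-D3(BJ)/def2-SVP in the gas phase. Right beside it stands a barrier that comes to 18.4 kcal/mol in electronic energy above the complex of the two partners at ωB97M-V/def2-TZVP//B3LYP-D3(BJ)/def2-SVP in the gas phase.

Is this transition state early or late? At the transition state the two forming bonds stand, on average, at 43% of their change in bond order; under 40% counts as early and over 60% as late, so it is central; the per cent of the stretch measures something else, the place on the way. Along the path the bonds change in one stage.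

How do C4-C8 and O1-C6 stand on the product side of the transition state? At 75% of the stretch of the path in which the bonds change, the electronic energy at B3LYP-D3(BJ)/def2-SVP in the gas phase is 8.5 kcal/mol above the complex of the two partners, with C4-C8 at 2.08 Å (bond order 0.58), O1-C6 at 1.62 Å (0.79).

The path goes on beyond the point at 75% of that stretch: the energy there is still 21.6 kcal/mol above the minimum at the product end of the path. For the whole step you have a reaction energy that comes to -13.1 kcal/mol in electronic energy between the minima at the two ends of the path at B3LYP-D3(BJ)/def2-SVP in the gas phase.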